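What do the drawn structures alone allow one to say? The reactant `C[C:8]1=[C:2](C)[CH2:3][CH:1](O)[NH:6]1` is a ring of five atoms: C1, C3, C2, C8 and N6. C1 carries a hydroxyl group and a hydrogen, and it is bonded to the methylene carbon C3 on one side and to N6 on the other. N6 carries a hydrogen. C2 and C8 are joined by the ring's double bond, and each of them bears a methyl group. The product `C/[C:8]([C:2](C)=[CH2:3])=[NH+:6]/[CH-:1]O` is an open chain. C1 still holds its hydroxyl group and is still attached to N6, but it is drawn with a negative formal charge, and N6 with a positive one.

Which bonds have to change to get from one drawing to the other? C1-C3 breaks, and with it the ring opens. C3-C2 rises to a double bond, so C3 becomes a terminal methylene end. C8-C2 drops to a single bond, and C8-N6 rises to a double bond. All the reacting atoms belong to the ring of five that is being opened.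

The drawings leave several things open. How long is C1-C3 at the top of the path? Where along the bond changes does the top lie? How high is it? Do the changes come in separate episodes?

Two conventions have to be fixed for any of the answers to mean something. On the energies, the level is B3LYP-D3(BJ)/def2-SVP in the gas phase and the energies are given in electronic energy, unless something else is named; a barrier is counted from the minimum at the reactant end of the path. On the bonds, by bond order is meant the Wiberg bond order in the IAO basis.

The bond to watch is the one between the hydroxyl-bearing carbon and the methylene carbon. At the reactant end the calculation finds that 2% into the stretch of the path in which the bonds change, the electronic energy at B3LYP-D3(BJ)/def2-SVP in the gas phase stands at 14.7 kcal/mol above the minimum at the reactant end of the path; C1-C3 is 1.66 Å long (bond order 0.94).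

What to look at next is the same pair of atoms close to the energy maximum. There the calculation finds that 74% into that stretch the energy stands at 53.7 kcal/mol; C1-C3 is 2.61 Å long (bond order 0.32).

Where is the saddle point itself? According to the calculation, the transition state lies at 73% of the stretch of the path in which the bonds change. Is that a matter of the scale alone, or of the bonds too? Judged by how far the bond changes have come, the transition state is late.

Is there a pause somewhere in the opening? The calculation finds that along the path the bonds change in one stage.

How high is the climb, then? The calculation gives a 53.7 kcal/mol barrier in electronic energy above the minimum at the reactant end of the path at B3LYP-D3(BJ)/def2-SVP in the gas phase. A sceptic asks for a second opinion on the same geometries, and that calculation gives a 62.2 kcal/mol barrier in electronic energy above the minimum at the reactant end of the path at ωB97M-V/def2-TZVP//B3LYP-D3(BJ)/def2-SVP in the gas phase.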